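How high is the barrier for `CO[C:3](=[CH2:2])[O:5][CH2:8]/[CH:1]=[CH:9]/c1cccc(F)c1>>CO[C:3]([CH2:2][C@@H:9](c1cccc(F)c1)[CH:1]=[CH2:8])=[O:5]`, and what does its transition state look like?

On seeing these structures the forecaster thought that everything would happen in one cyclic six-membered transition state. Let us take that slowly and read the drawing together before any calculation enters. As drawn, from left to right, this step is a Claisen-type [3,3]-sigmatropic rearrangement of an allyl vinyl or allyl aryl ether, sulfide or amine.

Start on the left. O5 joins C3 to C8. C3 also carries the methoxy group and a double bond to C2, which is a methylene end. C8 is joined to C1, C1 is double-bonded to C9, and C9 carries the fluorinated aryl ring. On the right, C2 is bonded to C9, C3 is the carbonyl carbon of an ester group, and C1 and C8 make up the alkene. So C2-C9 forms and O5-C8 breaks, while C3-O5 rises to a double bond, C8-C1 rises to a double bond, C2-C3 drops to a single bond and C1-C9 drops to a single bond.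

The forecaster expected the methoxy group on C3 to be a strong donor that lowers the barrier relative to the parent rearrangement. The forecaster reasoned that this group should stabilise the oxocarbenium-like character building on O5 and C3. The forecaster argued that the aryl group on C9 would pull the other way, since its conjugation with the C1-C9 double bond would be partly sacrificed. The forecaster also expected some benzylic stabilisation to develop across C8, C1 and C9. The forecaster judged that these aryl effects would roughly cancel and that the methoxy effect would stay dominant. For the geometry, the forecaster pictured donor-assisted bond breaking, with O5-C8 already stretched and C2-C9 still long. The forecaster concluded that both bonds would stand roughly midway between reactant and product, so the transition state should be central.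

Those are the expectations, and now we can go through the calculation one item at a time. The setting, unless another is named: electronic energy, ωB97M-V/def2-TZVP//B3LYP-D3(BJ)/def2-SVP, the gas phase, with a barrier measured from the reactant at its lowest located minimum. For this step the calculation gives a 24.6 kcal/mol barrier at ωB97M-V/def2-TZVP//B3LYP-D3(BJ)/def2-SVP in the gas phase, in electronic energy, above the reactant at its lowest located minimum. The blind forecast of 24.0 kcal/mol for the barrier in electronic energy above the reactant at its lowest located minimum at ωB97M-V/def2-TZVP//B3LYP-D3(BJ)/def2-SVP in the gas phase came out 0.6 kcal/mol too low, which counts as a hit. The step as a whole comes with a -33.4 kcal/mol reaction energy at ωB97M-V/def2-TZVP//B3LYP-D3(BJ)/def2-SVP in the gas phase, in electronic energy, between the reactant and the product, each at its lowest located minimum.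

Now the geometry. The reacting atoms form a ring of six atoms at the transition state, and its shape is a chair. The saddle point has a single imaginary frequency of 406i cm-1. For the breaking bond, the optimised structures have an O5-C8 distance of 1.44 Å at the reactant end of the path and an O5-C8 distance of 1.90 Å at the transition state. The forecast of 2.02 Å for O5-C8 came out 0.12 Å too long, which counts as a hit. For the forming bond, the path offers a C2-C9 distance of 1.55 Å at the product end of the path and a C2-C9 distance of 2.51 Å at the transition state. The forecast of 2.28 Å for C2-C9 came out 0.23 Å too short.

Next we ask how the bonding itself stands at that point. The bond orders are of Wiberg's kind, in the IAO basis and the charges are IAO charges, at B3LYP-D3(BJ)/def2-SVP. The saddle point has an O5-C8 bond order of 0.45 at the transition state and a C2-C9 bond order of 0.23. Around the ring it also has a C3-O5 bond order of 1.33 and a C8-C1 bond order of 1.36. Beside them stand a C2-C3 bond order of 1.49 and a C1-C9 bond order of 1.52. On the oxygen end of the breaking bond, the charges are -0.37 e on O5 at the reactant end of the path and -0.44 e on O5 at the transition state. On its carbon end stand -0.04 e on C8 at the reactant end of the path and -0.12 e on C8 at the transition state. Since O5 becomes more negative, the forecast of oxocarbenium-like character building on that atom does not hold. Of the stretching of the two forming and breaking bonds in the imaginary mode, O5-C8 makes up 68%. Along the path O5-C8 changes before C2-C9.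

And how far has each bond come? O5-C8 has made 51% of its change in bond order at the transition state, and C2-C9 has made 24% of its change in bond order. The two forming and breaking bonds have made 37% of their change in bond order on average. The blind forecast that the transition state would be central does not hold: this is an early transition state.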